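The ylide `C/[N+:4]([CH2-:2])=[CH:6]/c1ccccc1` has a formal positive charge on N4, which bears a methyl group, and a formal negative charge on the methylene end C2; the other end, C6, carries a phenyl group and a hydrogen and is joined to N4 by a double bond. In the alkyne `C[C:3]#[C:1]Br`, C1 bears a bromine atom and C3 a methyl group. Each end of the ylide can meet either end of the alkyne, and the fork has two branches. On the path with the bromo-bearing carbon at substituted carbon, C6-C1 and C2-C3 form: `C/[N+:4]([CH2-:2])=[CH:6]/c1ccccc1.C[C:3]#[C:1]Br>>C[N:4]1[CH2:2][C:3](C)=[C:1](Br)[C@H:6]1c1ccccc1`. On the path with the bromo-bearing carbon at unsubstituted carbon, C6-C3 and C2-C1 form: `C/[N+:4]([CH2-:2])=[CH:6]/c1ccccc1.C[C:3]#[C:1]Br>>C[N:4]1[CH2:2][C:1](Br)=[C:3](C)[C@H:6]1c1ccccc1`. Either way two bonds form and a ring of five atoms closes, holding N4, C2, C1, C3 and C6. C6-N4 drops to a single bond, and the triple bond C1-C3 drops to a double bond. The ring `C[C:3]1=[C:1](Br)[C@@H:6](c2ccccc2)[N:4](C)[CH2:2]1` puts bromine-bearing C1 beside phenyl-bearing C6; the ring `C[C:3]1=[C:1](Br)[CH2:2][N:4](C)[C@@H:6]1c1ccccc1` puts it beside C2, and methyl-bearing C3 beside C6.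

The forecaster reasoned that the phenyl group would conjugate with the carbanion-like lobe at C6 and dilute it, and that the larger lobe would sit on C2. It reasoned that bromine would make C1 the electrophilic end of the alkyne and that the methyl group on C3 would reinforce that polarization, though the second point is probably mistaken, as a methyl group pushes π density toward the far carbon, here C1. The forecaster expected that C2-C1 would be the natural early bond. The forecaster argued that the other pairing would mismatch the polarities. The forecaster thought that the phenyl group and the bromine atom would have to approach each other on the path with the bromo-bearing carbon at substituted carbon, and that a methyl group would be a milder neighbour for the phenyl group on the rival path. The forecaster expected that the path with the bromo-bearing carbon at unsubstituted carbon would have the lower barrier.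

Unless something else is named, barriers are counted from the separated molecules and given in electronic energy, in the gas phase, at ωB97M-V/def2-TZVP//B3LYP-D3(BJ)/def2-SVP. The blind forecast that the bromo-bearing carbon at unsubstituted carbon path would have the lower barrier does not hold: the barrier in electronic energy above the separated molecules at ωB97M-V/def2-TZVP//B3LYP-D3(BJ)/def2-SVP in the gas phase on the bromo-bearing carbon at unsubstituted carbon path, 1.9 kcal/mol, and that on the bromo-bearing carbon at substituted carbon path, 2.4 kcal/mol, are about the same.

Both paths can now be followed to their saddle points. By bond order is meant the Wiberg bond order in the IAO basis, at B3LYP-D3(BJ)/def2-SVP. For the ring `C[C:3]1=[C:1](Br)[C@@H:6](c2ccccc2)[N:4](C)[CH2:2]1`, the saddle point has lengths of 2.56 Å for C6-C1 and 2.51 Å for C2-C3 at the transition state of the bromo-bearing carbon at substituted carbon path. C6-C1 has made 17% of its change in bond order, and C2-C3 has made 19% of its change in bond order. C2-C3 and C6-C1 are about equally far along at the transition state of the bromo-bearing carbon at substituted carbon path. For the ring `C[C:3]1=[C:1](Br)[CH2:2][N:4](C)[C@@H:6]1c1ccccc1`, the saddle point has lengths of 2.70 Å for C6-C3 and 2.39 Å for C2-C1 at the transition state of the bromo-bearing carbon at unsubstituted carbon path. C6-C3 has made 14% of its change in bond order, and C2-C1 has made 22% of its change in bond order.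

Side by side, the barrier in electronic energy above the separated molecules at ωB97M-V/def2-TZVP//B3LYP-D3(BJ)/def2-SVP in the gas phase of the bromo-bearing carbon at substituted carbon path and that of the bromo-bearing carbon at unsubstituted carbon path lie 0.5 kcal/mol apart, which counts as about the same. The bromo-bearing carbon at unsubstituted carbon path and the bromo-bearing carbon at substituted carbon path lie too close to name a winner. As to position along the path, the transition state is early in both paths. For the finished rings, the reaction energy in electronic energy between the separate, relaxed molecules of the two sides at ωB97M-V/def2-TZVP//B3LYP-D3(BJ)/def2-SVP in the gas phase on the bromo-bearing carbon at unsubstituted carbon path, -92.9 kcal/mol, and that on the bromo-bearing carbon at substituted carbon path, -92.4 kcal/mol, are about the same. A last comparison belongs to the method behind the geometries: the barrier in electronic energy above the separated molecules at B3LYP-D3(BJ)/def2-SVP in the gas phase on the bromo-bearing carbon at unsubstituted carbon path, -0.9 kcal/mol, and that on the bromo-bearing carbon at substituted carbon path, -0.1 kcal/mol, are about the same.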